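Question: to which end of the dipole does the methyl-bearing carbon of the alkyne bond, and by what margin in the barrier?

Begin with the drawn structures. The dipole is `COc1ccc(/[CH:9]=[N+:5](/C)[O-:2])cc1`. Its carbon end C9 carries one hydrogen and the ring with the para methoxy group. N5 holds a methyl group and the formal positive charge. O2 holds the formal negative charge and has no other neighbour than N5. The alkyne is `C[C:4]#[CH:6]`. C4 carries the methyl group and C6 carries a hydrogen.

The fork lies in the orientation of the alkyne. On the substituted carbon at oxygen path, C9-C6 forms and O2-C4 forms, giving `COc1ccc([C@@H:9]2[N:5](C)[O:2][C:4](C)=[CH:6]2)cc1`. On the substituted carbon at carbon path, C9-C4 forms and O2-C6 forms, giving `COc1ccc([C@@H:9]2[N:5](C)[O:2][CH:6]=[C:4]2C)cc1`. In each case the reacting atoms close a ring of five atoms. In each product the C9-N5 double bond has become a single bond, the ring holds a carbon-carbon double bond where the alkyne was, and the methyl group sits on it, next to O2 in one product and next to C9 in the other.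

What would one expect from the structures alone? The forecaster reasoned that the filled orbital of the dipole interacts with the empty orbital of the alkyne. It mistakenly reasoned that the filled orbital is weighted toward C9, when in a nitrone such as this it is weighted toward the oxygen, and it took the empty orbital to be weighted toward C6. On that premise, pairing the two large lobes should join C9 to C6 and place the methyl-bearing carbon at oxygen. The forecaster argued that space points the same way, since C9 was thought to be the most encumbered centre of the dipole. It thought that oxygen would tolerate a neighbouring methyl group at small cost. The forecaster judged that a methyl group is small and polarizes the triple bond only mildly, so it expected a clear but limited gap between the two transition states.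

Now the geometries. With the methyl-bearing carbon at oxygen, the saddle point shows C9-C6 at 2.17 Å and O2-C4 at 2.11 Å at the substituted carbon at oxygen transition state. With the other orientation, the calculation gives C9-C4 at 2.22 Å and O2-C6 at 2.03 Å at the substituted carbon at carbon transition state. How far have the new bonds come? For this question, the bond orders are of Wiberg's kind, in the IAO basis, at B3LYP-D3(BJ)/def2-SVP. On the first path, C9-C6 stands at 35% of its change in bond order at the substituted carbon at oxygen transition state, and O2-C4 stands at 30% of its change in bond order. On the second path, C9-C4 stands at 33% of its change in bond order at the substituted carbon at carbon transition state, and O2-C6 stands at 34% of its change in bond order. By this measure, O2-C6 and C9-C4 are about equally far along at the substituted carbon at carbon transition state. As for the place of the saddle points along the way, the transition state is early in both paths.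

Next the energies, for which the level is ωB97M-V/def2-TZVP//B3LYP-D3(BJ)/def2-SVP in the gas phase and the energies are given in electronic energy, unless something else is named; a barrier is counted from the separated molecules. On which orientation costs what, the forecast that the substituted carbon at oxygen path would have the lower barrier holds: the barrier on the substituted carbon at oxygen path, 16.4 kcal/mol, is lower than that on the substituted carbon at carbon path, 18.3 kcal/mol. At this level, the barrier of the substituted carbon at oxygen path lies 1.9 kcal/mol below that of the substituted carbon at carbon path. On that count, the substituted carbon at oxygen path is favoured over the substituted carbon at carbon path, of the paths computed. On the size of the separation, the forecast of 2.5 kcal/mol for the gap by which the substituted carbon at oxygen path would lie below the other came out 0.6 kcal/mol too large, which counts as a hit. At the level of the geometries, the barrier at B3LYP-D3(BJ)/def2-SVP on the substituted carbon at carbon path, 13.9 kcal/mol, is higher than that on the substituted carbon at oxygen path, 12.4 kcal/mol.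

Now the reaction energies. The calculation gives that the reaction energy in electronic energy between the separate, relaxed molecules of the two sides at ωB97M-V/def2-TZVP//B3LYP-D3(BJ)/def2-SVP in the gas phase on the substituted carbon at oxygen path, -46.5 kcal/mol, is lower than that on the substituted carbon at carbon path, -43.9 kcal/mol. What comes with the lower barrier in this pair?

In this pair the lower barrier at ωB97M-V/def2-TZVP goes with the lower reaction energy between the separate, relaxed molecules of the two sides.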